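In `C[Si](C)(C)C[c:3]1[n:7][n:11][cH:8][n:1][n:4]1.[CH:10]#[CH:9]>>C[Si](C)(C)C[C@:3]12[N:7]=[N:11][C@H:8]([N:1]=[N:4]1)[CH:9]=[CH:10]2` you have two bonds to make, C3-C10 and C8-C9, and none that the drawing breaks. The step drawn here, read from left to right, is a Diels-Alder reaction of an azine with an alkyne.

What can you read off the structures? In `C[Si](C)(C)C[c:3]1[n:7][n:11][cH:8][n:1][n:4]1` the six-membered ring holds four nitrogen atoms and two carbons, C3 and C8; C3 carries the trimethylsilylmethyl group and C8 carries a hydrogen. The two carbons of `[CH:10]#[CH:9]`, C10 and C9, bond to C3 and C8 respectively. Now go through the remaining bonds. C3-N4, C3-N7, N1-C8 and N11-C8 each drop to a single bond. N4-N1 rises to a double bond, and so does N7-N11. C10-C9, a triple bond in `C#C`, stands as a double bond in `C[Si](C)(C)C[C@:3]12[CH:10]=[CH:9][C@H:8]([N:11]=[N:7]1)[N:1]=[N:4]2`. So C3 and C8 are joined by three bridges of two atoms each.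

Where do the structures of this step come from? The saddle point and the minima on both sides were optimised at B3LYP-D3(BJ)/def2-SVP, and each other level is a single point on those structures. That leaves some open questions. How far does the barrier shift when you change the level and leave the structures alone? How high is it at each level? And what becomes of the reaction energy?

The level is B3LYP-D3(BJ)/def2-SVP in the gas phase, the energies are given in electronic energy and a barrier is counted from the complex of the two partners, unless something else is named. Take the shifts first, and begin with the level that changes only the basis set: in electronic energy in the gas phase, the change from B3LYP-D3(BJ)/def2-SVP to B3LYP-D3(BJ)/def2-TZVP//B3LYP-D3(BJ)/def2-SVP raises the barrier, counted from the complex of the two partners, by 2.0 kcal/mol. What about the level that changes the functional too? In electronic energy in the gas phase, the change from B3LYP-D3(BJ)/def2-SVP to ωB97M-V/def2-TZVP//B3LYP-D3(BJ)/def2-SVP raises the barrier, counted from the complex of the two partners, by 2.9 kcal/mol.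

With those shifts in hand, you can turn to the barriers themselves: keeping the structures of the saddle point and of the minima on both sides as B3LYP-D3(BJ)/def2-SVP gave them, the barrier in electronic energy above the complex of the two partners in the gas phase is 18.8 kcal/mol at B3LYP-D3(BJ)/def2-SVP, 20.8 kcal/mol at B3LYP-D3(BJ)/def2-TZVP and 21.7 kcal/mol at ωB97M-V/def2-TZVP.

What about the two ends of the path, the minima on either side of this saddle point? The calculation has a reaction energy of -35.0 kcal/mol between the minima at the two ends of the path, in electronic energy at B3LYP-D3(BJ)/def2-SVP in the gas phase. Next in the same order comes a reaction energy of -30.4 kcal/mol between the minima at the two ends of the path, in electronic energy at B3LYP-D3(BJ)/def2-TZVP//B3LYP-D3(BJ)/def2-SVP in the gas phase. The order closes with a reaction energy of -34.8 kcal/mol between the minima at the two ends of the path, in electronic energy at ωB97M-V/def2-TZVP//B3LYP-D3(BJ)/def2-SVP in the gas phase.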